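The forecaster could see the drawn structures of the two molecules, the bonds that change, the level and the medium. Every number of the calculation stayed hidden from it. The step is drawn as `Fc1ccccc1[C:8]#[N+:7][S-:2].CO[CH:9]=[CH2:5]>>CO[C@@H:9]1[C:8](c2ccccc2F)=[N:7][S:2][CH2:5]1`. As drawn, from left to right, this step is a 1,3-dipolar cycloaddition of a nitrile sulfide to an alkene. In the labelled structures, partner A is `Fc1ccccc1[C:8]#[N+:7][S-:2]`, which bears S2, N7 and C8, and partner B is `[CH2:5]=[CH:9]OC`, which bears C5 and C9. C8 carries the fluorophenyl group and is triply bonded to N7, which bears S2. N7 is drawn with a formal positive charge and S2 with a formal negative charge. In partner B, C9 carries the methoxy group and is doubly bonded to C5, a methylene end. Two bonds form, C8-C9 and S2-C5. On the right, C8-N7 is drawn as a double bond and C9-C5 as a single bond. The product is a five-membered ring of three carbons, one nitrogen and one sulfur.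

The forecaster reasoned that the methoxy group would raise the filled orbital of partner B and polarize it. It expected a strong interaction between the two partners. Bending the linear partner A toward the shape of the ring should cost little, since its bonds were thought to be soft. From these points the forecaster inferred a figure for the barrier. The forecaster expected C8-C9 to be fairly advanced at the transition state, since it should finish near a normal single bond between two carbons. The forecaster reasoned that S2-C5 would lag, since a bond to sulfur should be long when complete and should form from a greater distance. The forecaster concluded that the transition state would be early, since it judged the step strongly exothermic.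

The calculation can now speak to these matters in turn. For every energy that comes next, the level is PBE0-D3(BJ)/def2-TZVP//B3LYP-D3(BJ)/def2-SVP in the gas phase and the energies are given in electronic energy with zero-point energy, unless something else is named; a barrier is counted from the separated molecules. The separated partners offer two pairings of frontier orbitals. Partner A has the HOMO of partner A at -5.8 eV at B3LYP-D3(BJ)/def2-SVP and the LUMO of partner A at -2.1 eV at B3LYP-D3(BJ)/def2-SVP. Partner B has the HOMO of partner B at -6.3 eV at B3LYP-D3(BJ)/def2-SVP and the LUMO of partner B at 0.9 eV at B3LYP-D3(BJ)/def2-SVP. The gap from the HOMO of partner B to the LUMO of partner A at B3LYP-D3(BJ)/def2-SVP, 4.2 eV, is smaller than the gap from the HOMO of partner A to the LUMO of partner B at B3LYP-D3(BJ)/def2-SVP, 6.7 eV. On the reaction path itself, the path has a single stage. The climb along it comes out as a barrier of 10.7 kcal/mol in electronic energy with zero-point energy above the separated molecules at PBE0-D3(BJ)/def2-TZVP//B3LYP-D3(BJ)/def2-SVP in the gas phase. The blind forecast of 10.0 kcal/mol for the barrier in electronic energy with zero-point energy above the separated molecules at PBE0-D3(BJ)/def2-TZVP//B3LYP-D3(BJ)/def2-SVP in the gas phase came out 0.7 kcal/mol too low, which counts as a hit. The whole step, from the two molecules on the left to the ring on the right, carries a reaction energy in electronic energy with zero-point energy between the separate, relaxed molecules of the two sides at PBE0-D3(BJ)/def2-TZVP//B3LYP-D3(BJ)/def2-SVP in the gas phase that comes to -42.2 kcal/mol.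

The geometry of the saddle point comes next. The optimised structure has a C8-C9 distance of 2.19 Å at the transition state, on the way to a C8-C9 distance of 1.54 Å at the product end of the path. The blind forecast of 2.25 Å for C8-C9 at the transition state came out 0.06 Å too long, which counts as a hit. On the sulfur side of the ring, the same structure has an S2-C5 distance of 2.64 Å, on the way to an S2-C5 distance of 1.84 Å at the product end of the path. The blind forecast of 2.55 Å for S2-C5 at the transition state came out 0.09 Å too short, which counts as a hit.

Lengths alone leave open how far the electrons have moved between the atoms. For that question, bond orders are Wiberg bond orders in the IAO basis and charges are IAO charges, at B3LYP-D3(BJ)/def2-SVP. The bond order of C8-C9 at the transition state, 0.33, and that of S2-C5, 0.31, are about the same. On the other two bonds of the step, the calculation has C8-N7 with a bond order of 2.07 at the transition state and C9-C5 with a bond order of 1.54. At the two atoms of the sulfur-carbon contact, the path passes from a charge of -0.09 e on S2 at the reactant end of the path to a charge of 0.06 e on S2 at the transition state. Its partner atom goes from a charge of -0.39 e on C5 at the reactant end of the path to a charge of -0.34 e on C5 at the transition state. Measured along the bond orders, C8-C9 has covered 34% of the way to its product bond order, and S2-C5 has covered 32% of the way to its product bond order. The two forming bonds have made 33% of their change in bond order on average. The blind forecast that the transition state would be early holds: the saddle point is early.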